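Notes to self on a ring closure, for later use. The forecaster could see the drawn structures, the bonds that change, the level and the medium, and it knew what was being asked. It could not see a single number from the calculation. The reaction as drawn:

`COc1cc(/C=C2\CCCN3C2=NO[C@]3(C[N:4](C)CCC[CH2:8][Br:6])c2ccc(F)cc2)ccc1-n1cnc(C)c1>>COc1cc(/C=C2\CCCN3C2=NO[C@]3(C[N+:4]2(C)CCC[CH2:8]2)c2ccc(F)cc2)ccc1-n1cnc(C)c1.[Br-:6]`

Reading the two sides: N4 carries a methyl group, a methylene that links it to the ring system, and a four-carbon chain with bromine at its far end. N4-C8 forms and C8-Br6 breaks. The product is a cation with a new five-membered ring, and bromide stands beside it as the anion. What happens here is a displacement of bromide by an amine of the same chain, which closes a ring.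

The forecaster reasoned that a neutral molecule would have to become a charge-separated pair. It reasoned that in the gas phase the transition state would be paid for almost entirely by attraction between the nascent ammonium centre and the departing bromide. The forecaster judged N4 a fairly good nucleophile attacking a primary carbon. It assumed the alkyl groups on N4 would help to stabilise the positive charge. It thought the aryl groups and the heterocycle might give the departing anion a little further stabilisation. The tether should prevent a linear arrangement of nitrogen, carbon and bromine at some energy cost. The forecaster thought the electronic cost would be mainly that of the substitution itself. The forecaster pictured a late transition state. It expected considerable stretching of C8-Br6 and a fairly well formed N4-C8.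

Now the calculation. Behind both energies and geometries stands a neural network potential named OrbMol v2. The measure is gas-phase electronic energy, from the starting minimum. For this step the calculation arrives at a barrier that comes to 31.2 kcal/mol; the blind guess of 24.0 kcal/mol for the barrier lay 7.2 kcal/mol too low. The same step comes with a reaction energy of -0.9 kcal/mol between the two end minima, with the products together as an ion pair. The path was followed from one starting conformer.

Next, the two bonds at the saddle point. Bond orders are Wiberg values, from GFN2-xTB. The transition state carries a bond order of 0.37 for N4-C8 in the transition state and a bond order of 0.50 for C8-Br6.

Now the geometry, beginning with the bond that closes the ring. The product has N4-C8 of length 1.54 Å at the product end. The computed saddle point shows an N4-C8 length of 1.99 Å in the transition structure; the forecast of 2.05 Å for N4-C8 ended up 0.06 Å too long.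

Then the bond to bromine. The reactant has a C8-Br6 separation of 1.95 Å at the reactant end. The saddle point shows C8-Br6 of length 2.59 Å at the saddle point; the guess of 2.55 Å for C8-Br6 came out 0.04 Å too short. The potential was built to copy ωB97M-V with def2-TZVPD.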